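`CC[C:8](=[O:4])/[CH:7]=[C:1](/C)[O:9][C:2](=O)c1ccc(F)cc1`

O4-C2 forms and O9-C2 breaks in `CC[C:8](=[O:4])/[CH:7]=[C:1](/C)[O:9][C:2](=O)c1ccc(F)cc1>>CC/[C:8]([O:4][C:2](=O)c1ccc(F)cc1)=[CH:7]/[C:1](C)=[O:9]`, and with these two changes an acyl group passes from one oxygen of the molecule to the other. The reactant is an enol ester of an open-chain diketone. Its chain runs from an ethyl group through the ketone carbon C8, which carries O4 as its carbonyl oxygen, to C7, a carbon with one hydrogen, and on to C1, which is double-bonded to C7 and carries a methyl group and O9. The oxygen O9 links C1 to C2, the carbonyl carbon of a para-fluorobenzoyl group. The three-atom stretch of C8, C7 and C1 lies between the two oxygens, O4 on C8 and O9 on C1. Along this stretch the drawn bonds trade places: O4-C8 drops to a single bond, C8-C7 rises to a double bond, C7-C1 drops to a single bond, and C1-O9 rises to a double bond. The product is an enol ester as well, formed at the carbon that bears the ethyl group: C8 now holds the acyl group through O4, and C1 is the ketone carbon of an acetyl group. This reaction's class has a card (a summary in numbers, counted over reactions of one class), which rests on 36 reactions of our own computing; each is, as drawn, a 1,5-shift of an acyl group between the two oxygens of an enol ester of a 1,3-dicarbonyl compound; without exception they start from an enol ester formed at the acetyl group of a 1,3-diketone or the formyl group of a 3-oxoaldehyde with an aryl or hetaryl group on the ketone carbon, on the shifting acyl carbon or on the middle carbon; they have 17 to 21 non-hydrogen atoms in all. The setting: electronic energy, ωB97M-V/def2-TZVP//B3LYP-D3(BJ)/def2-SVP, the gas phase; a barrier is measured from the minimum at the reactant end of the path. The barriers on the card centre on a median of 15.4 kcal/mol and, for eight of ten, stay between 12.2 kcal/mol and 17.8 kcal/mol. Tried on its own members, each left out in turn, the median of the others misses the calculated barrier by 1.8 kcal/mol on the mean; 58% of these estimates lie within two kcal/mol. For this reaction the estimate, the median of the other members, is 15.3 kcal/mol. 16.5 kcal/mol is the barrier from this reaction's own calculation. This reaction's barrier falls inside the span of eight of ten of the card's barriers. The estimate is 1.2 kcal/mol too low; this miss is smaller than the card's mean error, 1.8 kcal/mol. At the saddle point, in eight of ten of the card's reactions O4-C2 measures between 1.68 Å and 1.78 Å; the card's estimate is 1.75 Å, the calculated length 1.72 Å; in eight of ten of the card's reactions O9-C2 measures between 1.68 Å and 1.78 Å; the card's estimate is 1.76 Å, the calculated length 1.72 Å.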